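How close do the alkyne and the azide come at the transition state of this step?

I write out the reaction as drawn: `c1cc2nc(C)nc(O)c2cc1CN(C[C:5]#[CH:2])c1ccc(S(N2CCOCC2)(=O)=O)cc1.[N-:6]=[N+:1]=[N:4]Cc1ccc(F)cc1>>C(c1cc2c(cc1)nc(nc2O)C)N(C[c:5]1[cH:2][n:6][n:1][n:4]1Cc1ccc(F)cc1)c1ccc(S(=O)(=O)N2CCOCC2)cc1`.

This is a cycloaddition of an azide to a terminal alkyne that gives the 1,5-triazole.

I read the structures now. Two bonds form: C2-N6 and C5-N4. I call the alkyne partner the substrate, as the pieces of the molecule are many. C2 carries the terminal hydrogen. C5 carries a methylene group joined to an amine nitrogen. That nitrogen also bears an aryl ring with a morpholine sulfonyl group, and a second methylene group on a fused ring system. The fluorobenzyl azide brings the nitrogen chain. N4 carries the fluorobenzyl group, N1 is the middle atom, and N6 is the terminal atom.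

The product holds a five-membered ring. In it, C5 keeps its methylene group and N4 keeps the fluorobenzyl group, and these two ring atoms are bonded to each other. C2 and N6, the pair with no such group on the nitrogen, form the other new bond. Both energies and geometries are those of OrbMol v2 (a neural network potential). The potential aims to copy ωB97M-V with def2-TZVPD. A small network trained on related steps at the potential's target DFT level corrected both geometries and energies.

Which pair is the closer one at the transition state? C2-N6 in the transition state, 2.11 Å, is shorter than C5-N4, 2.15 Å. For scale, the product shows C2-N6 measuring 1.36 Å at the product end and a C5-N4 distance of 1.35 Å in the path's last minimum.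

I want bond orders next. I fix their meaning: the charges and the Wiberg bond orders are those of GFN2-xTB. For the new bonds, I read C2-N6 with a bond order of 0.29 in the transition state and C5-N4 with a bond order of 0.24. The alkyne carbons show C2-C5 with a bond order of 2.57. The azide chain shows N4-N1 with a bond order of 1.47 and N1-N6 with a bond order of 2.06.

Which partner gives electrons? The substrate has given up electron density at the saddle point, and the fluorobenzyl azide has taken up electron density at the saddle point.

Now the energy. I fix the convention: counting starts at the two partners' complex, in gas-phase electronic energy.

How high is the step? The calculation puts it at a barrier that comes to 23.3 kcal/mol. The barrier counts from a single arrangement and conformer of the partners, and a lower one is not ruled out.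

And the balance of the whole step? I write down an energy of reaction of -70.6 kcal/mol, between the two end minima.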